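The question is which bonds change in this step and what barrier it has in two kinds of calculation. On the left of `C/[N:2]=[C:6](\C(F)(F)F)[O:1][c:5]1ccc(C2CC2)cc1>>C[N:2]([C:6](C(F)(F)F)=[O:1])[c:5]1ccc(C2CC2)cc1`, N2 carries a methyl group and a double bond to C6, and C6 carries a trifluoromethyl group and O1. O1 joins C6 to C5, a carbon of a benzene ring, and the ring carbon para to C5 carries a cyclopropyl group. The two ring carbons next to C5 each carry a hydrogen. The step drawn here, read from left to right, is a Chapman rearrangement.

One molecule stands on each side of the arrow, and no atom on either side carries a formal charge. The reacting atoms form an open chain in the sequence C5, O1, C6, N2, and its two ends, C5 and N2, share no bond in the reactant. Four bonds change. The C5-N2 bond forms, which joins the two ends of that chain, and the C5-O1 bond breaks. O1-C6 rises to a double bond, and C6-N2 drops to a single bond. The benzene ring exchanges O1 for N2 as its link at C5. New in the product `C[N:2]([C:6](=[O:1])C(F)(F)F)[c:5]1ccc(C2CC2)cc1` is the carbonyl group of an amide: N2 now bears the methyl group, C5 and C6, and O1 bears C6 alone. C6 keeps its trifluoromethyl group. None of the bonds within the methyl group, the trifluoromethyl group, the benzene ring or the three-membered cyclopropyl ring changes.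

Gas phase, electronic energies, barriers from the reactant at its lowest located minimum; the geometries come from B3LYP-D3(BJ)/def2-SVP. At B3LYP-D3(BJ)/def2-SVP this step's barrier is 44.5 kcal/mol, at ωB97M-V/def2-TZVP 44.6 kcal/mol: a move by +0.1 kcal/mol. Among the 117 steps of its class computed alike the median move is +0.3 kcal/mol; between -0.8 kcal/mol and +1.3 kcal/mol lie eight of ten: this step lies inside that span. A small median move, +0.3 kcal/mol: what counts on a next step of this class computed alike is the allowance, 1.1 kcal/mol around the barrier at B3LYP-D3(BJ)/def2-SVP with the median added: it held in eight of ten or more of these steps. This step's own sum, 44.8 kcal/mol, misses its barrier at ωB97M-V/def2-TZVP by 0.2 kcal/mol: within the allowance; without the median added the miss is 0.1 kcal/mol; this step is itself among the 117 steps counted.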